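A diazo group and a carbonyl group sit side by side in the step `FC(F)(F)O[CH2:6][C:4]([CH:3]=[N+:7]=[N-:5])=[O:9]>>[N:5]#[N:7].FC(F)(F)O[CH2:6][CH:3]=[C:4]=[O:9]`. As drawn, from left to right, this step is a Wolff rearrangement. The reactant `FC(F)(F)O[CH2:6][C:4]([CH:3]=[N+:7]=[N-:5])=[O:9]` is built on a chain of three carbons. At one end stands C3, which bears one hydrogen and the diazo group: C3 is drawn with a double bond to N7, and N7 with a double bond to the terminal N5, with a formal positive charge on N7 and a formal negative charge on N5. In the middle stands the carbonyl carbon C4, which is joined to C3 and C6 and carries O9 by a double bond. At the other end stands C6, a methylene carbon that bears two hydrogens and the oxygen of the trifluoromethoxy group. That oxygen links C6 to a carbon with three fluorines, and no bond of this group changes in the step. Two bonds break and one forms. C3-N7 breaks, and N7-N5 rises to a triple bond, which releases N5 and N7 as the molecule `N#N`. C6-C4 breaks and the new bond C6-C3 forms, so the methylene carbon leaves the carbonyl carbon and ends on the former diazo carbon. C4-C3 rises to a double bond. C4-O9 is drawn as a double bond on both sides. The second product, the ketene `FC(F)(F)O[CH2:6][CH:3]=[C:4]=[O:9]`, has C3 bearing its hydrogen, C6 and the double bond to C4, while C4 now bears C3 and O9 alone. Neither product carries a formal charge. On geometries from B3LYP-D3(BJ)/def2-SVP throughout: electronic energies in the gas phase, with barriers from the reactant at its lowest located minimum. Between B3LYP/def2-SVP and B3LYP-D3(BJ)/def2-SVP this step's barrier moves by 0.0 kcal/mol: from 49.0 kcal/mol to 49.0 kcal/mol. The 97 steps of its class computed alike show 0.0 kcal/mol in the median for that change, eight of ten between -0.7 kcal/mol and +0.8 kcal/mol: this step lies inside that span. Between B3LYP/def2-SVP and B3LYP-D3(BJ)/def2-SVP the class's median move is small, 0.0 kcal/mol: on a next step of this class computed alike it is the allowance that counts: 0.8 kcal/mol around the barrier at B3LYP/def2-SVP with the median added, as in eight of ten or more of these steps. For this step the sum is 49.0 kcal/mol and the barrier at B3LYP-D3(BJ)/def2-SVP 49.0 kcal/mol: 0.0 kcal/mol apart, within the allowance. This step's barrier is better taken from ωB97M-V/def2-TZVP, which on the same geometries gives 40.5 kcal/mol.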